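`FC(F)(F)[C:3]#[N+:1][O-:2].O=C1C=CC(=O)[CH:5]=[C:7]1Br`

Look at the ring of five atoms in which the bonds change: C3, N1 and O2 from `FC(F)(F)[C:3]#[N+:1][O-:2]`, C5 and C7 from `O=C1C=CC(=O)[CH:5]=[C:7]1Br`. C3 carries the trifluoromethyl group, C7 carries the bromine, and C5 carries a hydrogen. What must happen for the product `O=C1C=CC(=O)[C@H:5]2[C:3](C(F)(F)F)=[N:1][O:2][C@@:7]12Br` to appear? C3-C5 forms and O2-C7 forms, so a five-membered ring is fused onto the six-membered ring of the quinone. C3-N1 drops to a double bond, and C5-C7 drops to a single bond.

How high is the saddle point between the two sides? You will find that this question has several answers, each correct in its own terms. Before any of them, fix the convention: energies are given in electronic energy at ωB97M-V/def2-TZVP//B3LYP-D3(BJ)/def2-SVP in the gas phase, unless something else is named, and a barrier is counted from the separated molecules.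

In those terms the step has an 11.0 kcal/mol barrier in electronic energy above the separated molecules at ωB97M-V/def2-TZVP//B3LYP-D3(BJ)/def2-SVP in the gas phase. Now walk through the kinds of energy. What does the zero-point energy do? You get an 11.3 kcal/mol barrier in electronic energy with zero-point energy above the separated molecules at ωB97M-V/def2-TZVP//B3LYP-D3(BJ)/def2-SVP in the gas phase. Next comes the enthalpy, where the calculation finds an 11.0 kcal/mol barrier in enthalpy above the separated molecules at ωB97M-V/def2-TZVP//B3LYP-D3(BJ)/def2-SVP in the gas phase.

Now comes the free energy. The free energy of activation is the difference in free energy between the transition state and the starting point from which you count. For this step it comes out as a 25.5 kcal/mol barrier in free energy (harmonic, 1 atm) above the separated molecules at ωB97M-V/def2-TZVP//B3LYP-D3(BJ)/def2-SVP in the gas phase. As a shift, going from electronic energy to free energy (harmonic, 1 atm) at B3LYP-D3(BJ)/def2-SVP in the gas phase raises the barrier, counted from the separated molecules, by 14.5 kcal/mol. What does the treatment of the low modes do to it? With that treatment the computed value is a 25.8 kcal/mol barrier in free energy (low modes after Grimme, 1 atm) above the separated molecules at ωB97M-V/def2-TZVP//B3LYP-D3(BJ)/def2-SVP in the gas phase. And if you change the standard state? Then the same saddle point has a 23.6 kcal/mol barrier in free energy (harmonic, 1 M) above the separated molecules at ωB97M-V/def2-TZVP//B3LYP-D3(BJ)/def2-SVP in the gas phase.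

Now keep the geometries and change the level. Side by side, on the geometries optimised at B3LYP-D3(BJ)/def2-SVP, the saddle point's and those of the minima on both sides, the barrier in electronic energy above the separated molecules in the gas phase comes to 5.5 kcal/mol at B3LYP-D3(BJ)/def2-SVP, 4.2 kcal/mol at B3LYP-D3(BJ)/6-31G(d), 5.6 kcal/mol at PBE0-D3(BJ)/def2-SVP, 9.5 kcal/mol at ωB97X-D/def2-SVP and 11.0 kcal/mol at ωB97M-V/def2-TZVP. Against the geometry's own level, going from B3LYP-D3(BJ)/def2-SVP to ωB97X-D/def2-SVP//B3LYP-D3(BJ)/def2-SVP, in electronic energy in the gas phase, raises the barrier, counted from the separated molecules, by 4.0 kcal/mol.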